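`Clc1ccc([C:7]#[N+:8][S-:5])cc1.C[C:3]#[CH:4]>>C[c:3]1[c:7](-c2ccc(Cl)cc2)[n:8][s:5][cH:4]1`

`Clc1ccc([C:7]#[N+:8][S-:5])cc1.CCO[C:3]#[CH:4]>>CCO[c:3]1[c:7](-c2ccc(Cl)cc2)[n:8][s:5][cH:4]1`

Each of the two reactions drawn here, read from left to right, is a 1,3-dipolar cycloaddition of a nitrile sulfide to an alkyne.

The single change between the two structures is the group on C3 of the alkyne: the methyl member has a methyl group there, and the ethoxy member has an ethoxy group, joined to C3 through its oxygen. The rest of the drawing is common to both. The nitrile sulfide is the same molecule in each reaction, `[S-:5][N+:8]#[C:7]c1ccc(Cl)cc1`, with a para-chlorophenyl ring on C7, a triple bond from C7 to N8, a positive formal charge on N8 and a negative formal charge on S5. The alkyne in each reaction is terminal: C4 carries a hydrogen, and C3 carries the group that varies.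

Two bonds form in both reactions: C7-C3 and S5-C4. As drawn, no bond breaks. C7-N8 and C3-C4, each a triple bond on the left, remain as ring bonds on the right. The changed group therefore sits directly on a reacting atom, C3, which gains a bond to C7. It is one bond away from the new C7-C3 link and plays no part in S5-C4 as drawn.

Each product holds a five-membered isothiazole ring. Going round it, the atoms are S5, N8, C7, C3 and C4, and C4 closes back onto S5. The chlorophenyl ring stays on C7, the changed group on C3 and the hydrogen on C4.

Both members' barriers are counted from the separated molecules; all barriers here are electronic energies from one level, B3LYP-D3(BJ)/def2-SVP; both media use one set of geometries, optimised in the gas phase; which barrier is the lower is said only for gaps over 1.0 kcal/mol.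

The methyl member's barrier stands at 9.9 kcal/mol and the ethoxy member's at 8.0 kcal/mol in the gas phase; the ethoxy member's is the lower by 1.9 kcal/mol.

In a conductor-like polarizable continuum model of toluene one finds a barrier of 11.2 kcal/mol for the methyl member and of 9.8 kcal/mol for the ethoxy member; the ethoxy member's is the lower by 1.4 kcal/mol.

With the change of medium the methyl member's barrier moves by +1.3 kcal/mol and the ethoxy member's by +1.8 kcal/mol: the gap (the ethoxy member's barrier less the methyl member's) goes from -1.9 kcal/mol to -1.4 kcal/mol and so moves by 0.5 kcal/mol.

Over 312 counted pairs, made of 247 reactions of this class, a single barrier moves by a median of 1.2 kcal/mol, the gap of a pair by a median of 0.1 kcal/mol, signs left aside; eight of ten gaps stay within 0.3 kcal/mol; 99 of the pairs have a gap that is called in the gas phase: in the conductor-like model of toluene the order is kept in 91 of these, turned round in none and too close to call in 8; the count takes in this pair too.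

As for a further pair of this class, the gap in the gas phase stands for the gap in the conductor-like model of toluene, give or take 0.3 kcal/mol in eight cases of ten; the barriers themselves move at least twice as far: 1.2 kcal/mol in the median against 0.1 kcal/mol; these numbers are on the change of medium alone, not on how true the continuum model is.

The gap of this pair moves by 0.5 kcal/mol, which lies beyond the 0.3 kcal/mol that covers eight cases of ten; the ethoxy member has the lower barrier in the gas phase and in the conductor-like model of toluene alike: the order holds.

How often such an estimate holds was counted on some computed cases of the class; for further cases it may hold less often.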